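Which bonds have to be made and broken in `[N-:7]=[N+:2]=[O:3].C1CC([CH:4]=[CH2:5])C1>>C1CC([C@@H:4]2[O:3][N:2]=[N:7][CH2:5]2)C1`?

The step drawn here, read from left to right, is a 1,3-dipolar cycloaddition of nitrous oxide to an alkene. Two bonds have to be made, O3-C4 and N7-C5, and no pair of bonded atoms comes apart. C4-C5 drops to a single bond, and O3-N2 drops to a single bond. On the left stands nitrous oxide, a chain of three atoms: N7 carries the formal negative charge, the central N2 carries the formal positive charge, and O3 is the other end. The other reactant is an alkene whose double bond joins C4 and C5. C5 is a methylene end with two hydrogens; C4 bears one hydrogen and a cyclobutyl group, a saturated ring of four carbons. On the right stands one neutral molecule, a ring of five atoms in the order C4, O3, N2, N7, C5. The cyclobutyl group stands on this ring at C4, which is drawn as a stereocentre with one defined configuration.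

One set of geometries, optimised at B3LYP-D3(BJ)/def2-SVP, serves both levels; each reaction energy is taken between the separate, relaxed molecules of the two sides; the energies are electronic, in the gas phase. This step's reaction energy is -10.3 kcal/mol at B3LYP-D3(BJ)/def2-SVP and -6.1 kcal/mol at B3LYP-D3(BJ)/def2-TZVP: a shift of +4.2 kcal/mol. Over 152 counted steps of this class, the median shift is +4.0 kcal/mol and eight of ten fall between +3.4 kcal/mol and +4.7 kcal/mol; this step, one of those counted, lies inside that span. On a further step of the class, add 4.0 kcal/mol to its reaction energy at B3LYP-D3(BJ)/def2-SVP to estimate the one at B3LYP-D3(BJ)/def2-TZVP, allowing 0.7 kcal/mol, as far as that span reaches from the median; it is the shift's spread that the margin measures: how near either level comes to the true value is another matter. On this step: -10.3 kcal/mol plus 4.0 kcal/mol gives -6.3 kcal/mol; at B3LYP-D3(BJ)/def2-TZVP the calculation gives -6.1 kcal/mol, 0.2 kcal/mol away, inside the margin.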